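`C[S@:7]([CH2:3][C:4]([N+](=O)[O-])=[CH2:6])=[O:1]`

On sulfur S7 sit a methyl group, the oxygen O1 and the methylene carbon C3. Next to C3 stands C4, which bears the nitro group and a double bond to the methylene end C6. The step as drawn is `C[S@:7]([CH2:3][C:4]([N+](=O)[O-])=[CH2:6])=[O:1]>>C[S:7][O:1][CH2:6][C:4]([N+](=O)[O-])=[CH2:3]`.

As drawn, from left to right, this step is a [2,3]-sigmatropic rearrangement of an allylic sulfoxide or selenoxide (the Mislow-Evans type).

What has to change? C3-S7 breaks and C6-O1 forms. C4-C3 rises to a double bond, C6-C4 drops to a single bond and S7-O1 drops to a single bond. The reacting atoms S7, O1, C6, C4 and C3 form a ring of five atoms at the transition state.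

What should the structures alone lead one to think? The forecaster reasoned that the nitro group on C4 should draw electron density out of the allyl fragment. The forecaster mistook C6, the electrophilic end of the nitroalkene, for the nucleophile toward O1, and on that premise expected the pull to make C6 a weaker nucleophile and to lift the barrier a little. The same group should also leave C3-S7 easier to cleave, and that should partly compensate. The forecaster thought that a strong and polarised sulfur-oxygen bond should be worth more than the weak single one of the product. The move of the double bond should be roughly neutral in energy. It expected the step as written to be uphill.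

How high is the climb? Here the level is ωB97M-V/def2-TZVP//B3LYP-D3(BJ)/def2-SVP in the gas phase, energies are told in electronic energy and a barrier is measured from the reactant at its lowest located minimum, save where something else is named. For this saddle point the calculation gives a barrier of 21.6 kcal/mol in electronic energy above the reactant at its lowest located minimum at ωB97M-V/def2-TZVP//B3LYP-D3(BJ)/def2-SVP in the gas phase. The blind forecast of 25.0 kcal/mol for the barrier in electronic energy above the reactant at its lowest located minimum at ωB97M-V/def2-TZVP//B3LYP-D3(BJ)/def2-SVP in the gas phase was 3.4 kcal/mol too high.

What does the kind of energy do to that figure? With zero-point energy the calculation finds a barrier of 21.0 kcal/mol in electronic energy with zero-point energy above the reactant at its lowest located minimum at ωB97M-V/def2-TZVP//B3LYP-D3(BJ)/def2-SVP in the gas phase. Enthalpy comes next, with a barrier of 20.7 kcal/mol in enthalpy above the reactant at its lowest located minimum at ωB97M-V/def2-TZVP//B3LYP-D3(BJ)/def2-SVP in the gas phase. The free energy of activation is the gap in free energy between the saddle point and the reactant. The harmonic treatment gives a barrier of 21.6 kcal/mol in free energy (harmonic, 1 atm) above the reactant at its lowest located minimum at ωB97M-V/def2-TZVP//B3LYP-D3(BJ)/def2-SVP in the gas phase. Treating the low modes after Grimme leaves a barrier of 21.2 kcal/mol in free energy (low modes after Grimme, 1 atm) above the reactant at its lowest located minimum at ωB97M-V/def2-TZVP//B3LYP-D3(BJ)/def2-SVP in the gas phase. The other standard state brings a barrier of 21.6 kcal/mol in free energy (harmonic, 1 M) above the reactant at its lowest located minimum at ωB97M-V/def2-TZVP//B3LYP-D3(BJ)/def2-SVP in the gas phase. Its counterpart for the low modes is a barrier of 21.2 kcal/mol in free energy (low modes after Grimme, 1 M) above the reactant at its lowest located minimum at ωB97M-V/def2-TZVP//B3LYP-D3(BJ)/def2-SVP in the gas phase.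

From where is the climb counted? Every figure so far starts from the reactant at its lowest located minimum. The minimum at the reactant end of the path is a starting point of its own, and it carries a barrier of 21.5 kcal/mol in electronic energy above the minimum at the reactant end of the path at ωB97M-V/def2-TZVP//B3LYP-D3(BJ)/def2-SVP in the gas phase.

Where does the step lead? The path ends with a reaction energy of 3.2 kcal/mol in electronic energy between the minima at the two ends of the path at ωB97M-V/def2-TZVP//B3LYP-D3(BJ)/def2-SVP in the gas phase. The separate species show a reaction energy of 3.2 kcal/mol in electronic energy between the reactant and the product, each at its lowest located minimum at ωB97M-V/def2-TZVP//B3LYP-D3(BJ)/def2-SVP in the gas phase. A second count reports a reaction energy of -6.8 kcal/mol in electronic energy between the minima at the two ends of the path at B3LYP-D3(BJ)/def2-SVP in the gas phase. The blind forecast of 6.0 kcal/mol for the reaction energy in electronic energy between the reactant and the product, each at its lowest located minimum at ωB97M-V/def2-TZVP//B3LYP-D3(BJ)/def2-SVP in the gas phase was 2.8 kcal/mol too high.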